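`C[N+:7]([B-:3](F)(F)[CH2:6][C:1](c1c(F)c(F)c(F)c(F)c1F)=[CH2:2])=[CH2:8]>>C[N:7]([B:3](F)F)[CH2:8][CH2:2][C:1](c1c(F)c(F)c(F)c(F)c1F)=[CH2:6]`

`C[N+:7]([B-:3](F)(F)[CH2:6][C:1](c1ccc(Cl)cc1)=[CH2:2])=[CH2:8]>>C[N:7]([B:3](F)F)[CH2:8][CH2:2][C:1](c1ccc(Cl)cc1)=[CH2:6]`

Read from left to right, both reactions drawn here are of one class: each is a transfer of the allyl group from boron to the imine carbon within the adduct of an allylborane with an imine, over a ring of six, giving an aminoborane.

What stays the same in the pentafluorophenyl member and the 4-chlorophenyl member is the reacting frame. Each reactant is neutral overall, with a negative formal charge on B3 and a positive one on N7, and these two atoms are bonded to each other. B3 also bears two fluorine atoms and the methylene carbon C6. C6 is bonded to C1, and C1 is joined by a double bond to the terminal methylene carbon C2. N7 bears a methyl group and is joined by a double bond to the methylene carbon C8. In both reactions the new bond C2-C8 forms and the bond C6-B3 breaks. The double bond C2-C1 drops to a single bond, C1-C6 rises to a double bond, and N7-C8 drops to a single bond. The one group that is changed stands on C1: a pentafluorophenyl ring in the pentafluorophenyl member, with fluorine on all five free ring carbons, and a 4-chlorophenyl ring in the 4-chlorophenyl member, with chlorine on the ring carbon opposite the bond to C1. C1 is bonded to both C2 and C6, so this group sits next to the atoms that gain and lose a bond. Each product is a neutral aminoborane: N7 carries B3 with its two fluorine atoms, the methyl group and C8, and a chain runs from C8 through C2 to C1, which bears the terminal methylene carbon C6 by a double bond.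

Both kinds of energy rest on the geometries computed at B3LYP-D3(BJ)/def2-SVP, and the harmonic frequencies are computed there too; both members' barriers are counted from the reactant at its lowest located minimum; the barriers are given at B3LYP-D3(BJ)/def2-SVP, in the gas phase, all of them; a gap is called only where it is larger than 1.0 kcal/mol; a zero-point-corrected energy holds the electronic energy and the zero-point energy of the harmonic vibrations. In electronic energy, the pentafluorophenyl member has a barrier of 7.1 kcal/mol and the 4-chlorophenyl member one of 3.4 kcal/mol: the 4-chlorophenyl member has the lower barrier, by 3.7 kcal/mol. In the zero-point-corrected energy the barrier is 7.4 kcal/mol for the pentafluorophenyl member and 3.7 kcal/mol for the 4-chlorophenyl member, a gap of 3.7 kcal/mol with the 4-chlorophenyl member as the lower. The change from electronic energy to the zero-point-corrected energy moves the pentafluorophenyl member's barrier by +0.3 kcal/mol and the 4-chlorophenyl member's by +0.3 kcal/mol: taken as the 4-chlorophenyl member's barrier less the pentafluorophenyl member's, the gap is -3.7 kcal/mol before the change and after, the same to the tenth. Taking the counted pairs of the class together, 101 pairs of 97 reactions, a barrier's move has a median size of 0.3 kcal/mol, a gap's move one of 0.1 kcal/mol, and eight of ten gaps move by no more than 0.2 kcal/mol; of the 71 pairs whose gap is called in electronic energy, the order in the zero-point-corrected energy is the same in 69, the reverse in none and too close to call in 2; this pair is among those counted. As for a further pair of this class, carry the gap over from electronic energy to the zero-point-corrected energy unchanged and allow 0.2 kcal/mol, which covers eight cases of ten; a single barrier is another matter: its median move, 0.3 kcal/mol, is at least twice the gap's, 0.1 kcal/mol; the 0.2 kcal/mol comes from the spread of the gaps' moves and says nothing of the error of the harmonic treatment. With 0.0 kcal/mol, the move of this pair's gap lies within the allowance of 0.2 kcal/mol; the 4-chlorophenyl member has the lower barrier in electronic energy and in the zero-point-corrected energy alike: the order holds.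

How often such an estimate holds was counted on some computed cases of the class; for further cases it may hold less often.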